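Take this reaction and look at what sits on and around the reacting atoms: `C[C@@H:4]1[C:7](=O)[O:2][CH2:8][CH:5]=[C:9]1c1ccccc1>>C/[CH:4]=[C:9](\c1ccccc1)[CH:5]=[CH2:8].O=[C:7]=[O:2]`. You have a six-membered ring made of C4, C7, O2, C8, C5 and C9. C4 carries a methyl group and a hydrogen, and it stands next to the carbonyl carbon C7. C7 holds the ring oxygen O2 as well as its own carbonyl oxygen, so the ring contains an ester group. O2 is bonded to the methylene carbon C8. C9 carries the phenyl group and is joined by the ring's double bond to C5, which bears one hydrogen.

What has to change? Two bonds break: C4-C7 and C8-O2. C7 leaves the ring with both its oxygens as carbon dioxide, and O2-C7 rises to a double bond. In the remaining chain, C4-C9 rises to a double bond, C5-C8 rises to a double bond, and C9-C5 drops to a single bond. The step drawn here, read from left to right, is a retro-hetero-Diels-Alder loss of carbon dioxide from a 3,6-dihydro-2-pyranone to a diene.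

The saddle point and the minima on both sides were optimised at B3LYP-D3(BJ)/def2-SVP, and every other level you meet here is a single point on those structures. So two questions are open. How high is the barrier at each level? And how far apart do the levels put it?

For the energies, the level is B3LYP-D3(BJ)/def2-SVP in the gas phase and the energies are given in electronic energy, unless something else is named; a barrier is counted from the reactant at its lowest located minimum. What do you get from the level of the geometry itself? The calculation finds a barrier in electronic energy above the reactant at its lowest located minimum at B3LYP-D3(BJ)/def2-SVP in the gas phase that comes to 37.6 kcal/mol. Now swap the basis set, and you have a barrier in electronic energy above the reactant at its lowest located minimum at B3LYP-D3(BJ)/6-31G(d)//B3LYP-D3(BJ)/def2-SVP in the gas phase that comes to 36.5 kcal/mol. Hold that basis set and swap the method. You then have a barrier in electronic energy above the reactant at its lowest located minimum at M06-2X/6-31G(d)//B3LYP-D3(BJ)/def2-SVP in the gas phase that comes to 45.8 kcal/mol. And the remaining level, with its own method and basis set? It brings a barrier in electronic energy above the reactant at its lowest located minimum at ωB97M-V/def2-TZVP//B3LYP-D3(BJ)/def2-SVP in the gas phase that comes to 43.0 kcal/mol.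

Now the two sides of the step. How do the separate molecules on the right stand against the reactant on the left? The computed answer starts with a reaction energy in electronic energy between the separate, relaxed molecules of the two sides at B3LYP-D3(BJ)/def2-SVP in the gas phase that comes to 2.0 kcal/mol. Beside it stands a reaction energy in electronic energy between the separate, relaxed molecules of the two sides at B3LYP-D3(BJ)/6-31G(d)//B3LYP-D3(BJ)/def2-SVP in the gas phase that comes to 2.9 kcal/mol. Then comes a reaction energy in electronic energy between the separate, relaxed molecules of the two sides at M06-2X/6-31G(d)//B3LYP-D3(BJ)/def2-SVP in the gas phase that comes to 7.1 kcal/mol, and with it a reaction energy in electronic energy between the separate, relaxed molecules of the two sides at ωB97M-V/def2-TZVP//B3LYP-D3(BJ)/def2-SVP in the gas phase that comes to 1.0 kcal/mol.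

Back to the saddle point, and to the size of each shift, in the same order of levels. Set against B3LYP-D3(BJ)/def2-SVP, M06-2X/6-31G(d)//B3LYP-D3(BJ)/def2-SVP raises the barrier, counted from the reactant at its lowest located minimum, by 8.3 kcal/mol, both in electronic energy in the gas phase. Set against B3LYP-D3(BJ)/def2-SVP, ωB97M-V/def2-TZVP//B3LYP-D3(BJ)/def2-SVP raises the barrier, counted from the reactant at its lowest located minimum, by 5.5 kcal/mol, both in electronic energy in the gas phase.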